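`C/[CH:2]=[CH:8]/[CH:4]=[CH:9]/C.Fc1cccc([CH:6]=[O:5])c1`

The ring in which the bonds change at the transition state holds six atoms, C2, C8, C4, C9, O5 and C6, and the step is drawn as `C/[CH:2]=[CH:8]/[CH:4]=[CH:9]/C.Fc1cccc([CH:6]=[O:5])c1>>C[C@@H:2]1[CH:8]=[CH:4][C@H:9](C)[O:5][C@H:6]1c1cccc(F)c1`. The step drawn here, read from left to right, is a hetero-Diels-Alder reaction of a diene with a heterodienophile. The transition state is exo.

On the left stand two molecules. One is an open chain of six carbons with its double bonds at C2-C8 and C4-C9 and a methyl group on each of C2 and C9. The other is an aldehyde: C6 carries the double bond to O5 and is attached to a benzene ring, with a fluorine in the meta position. Reading across to the product, two bonds form, C2-C6 and C9-O5. C6-O5 drops to a single bond, C2-C8 and C4-C9 each drop to a single bond, and C8-C4 rises to a double bond. The product is a ring of six atoms, one of them oxygen, with methyl groups on C2 and C9 and the fluorophenyl group on C6.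

The drawing gives the bonds; the height of the barrier takes a calculation. The saddle point and the minima on both sides were optimised at B3LYP-D3(BJ)/def2-SVP, and every other level here is a single point on those geometries. What barrier does that level give? What number comes out at the other levels? How far apart do the values lie?

The setting, unless another is named: electronic energy, B3LYP-D3(BJ)/def2-SVP, the gas phase, with a barrier measured from the separated molecules. For the diene and the aldehyde meeting, the geometry's own level has a barrier of 19.3 kcal/mol at B3LYP-D3(BJ)/def2-SVP in the gas phase, in electronic energy, above the separated molecules. Another basis set brings a barrier of 18.9 kcal/mol at B3LYP-D3(BJ)/6-31G(d)//B3LYP-D3(BJ)/def2-SVP in the gas phase, in electronic energy, above the separated molecules. A third basis set brings a barrier of 22.9 kcal/mol at B3LYP-D3(BJ)/def2-TZVP//B3LYP-D3(BJ)/def2-SVP in the gas phase, in electronic energy, above the separated molecules. The remaining level pairs another functional with that third basis set and has a barrier of 20.0 kcal/mol at PBE0-D3(BJ)/def2-TZVP//B3LYP-D3(BJ)/def2-SVP in the gas phase, in electronic energy, above the separated molecules.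

Now the other end of the path, the product set against the two starting molecules. The geometry's own level has a reaction energy of -20.5 kcal/mol at B3LYP-D3(BJ)/def2-SVP in the gas phase, in electronic energy, between the separate, relaxed molecules of the two sides. The second basis set brings a reaction energy of -20.3 kcal/mol at B3LYP-D3(BJ)/6-31G(d)//B3LYP-D3(BJ)/def2-SVP in the gas phase, in electronic energy, between the separate, relaxed molecules of the two sides. The third basis set brings a reaction energy of -14.2 kcal/mol at B3LYP-D3(BJ)/def2-TZVP//B3LYP-D3(BJ)/def2-SVP in the gas phase, in electronic energy, between the separate, relaxed molecules of the two sides. The remaining level has a reaction energy of -24.0 kcal/mol at PBE0-D3(BJ)/def2-TZVP//B3LYP-D3(BJ)/def2-SVP in the gas phase, in electronic energy, between the separate, relaxed molecules of the two sides.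

Back to the barrier, with each level set beside the geometry's own, in the same order. The opening pair concerns the basis set alone: set against B3LYP-D3(BJ)/def2-SVP, B3LYP-D3(BJ)/6-31G(d)//B3LYP-D3(BJ)/def2-SVP moves the barrier, counted from the separated molecules, by 0.4 kcal/mol: the two values count as about the same; both barriers are in electronic energy in the gas phase. Then comes the second change of basis set: set against B3LYP-D3(BJ)/def2-SVP, B3LYP-D3(BJ)/def2-TZVP//B3LYP-D3(BJ)/def2-SVP raises the barrier, counted from the separated molecules, by 3.6 kcal/mol; both barriers are in electronic energy in the gas phase. That leaves the level with another functional: set against B3LYP-D3(BJ)/def2-SVP, PBE0-D3(BJ)/def2-TZVP//B3LYP-D3(BJ)/def2-SVP moves the barrier, counted from the separated molecules, by 0.7 kcal/mol: the two values count as about the same; both barriers are in electronic energy in the gas phase.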